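Bonds to make and break in `[H]/N=[C:3](N)\[C:1](C)=[N:4]\O>>[H]/N=[C:3](N)\[N+:4](O)=[C-:1]\C`: C3-N4 has to form and C3-C1 has to break. The class of this step gathers steps that start from one molecule, drawn from two public data sets and recomputed alike, in each of which, as here, a carbon-nitrogen bond forms and a carbon-carbon bond breaks. Membership goes by the changing bonds and by which of them share an atom, not by what else the molecule bears; the largest member has 10 non-hydrogen atoms. The reactant is an open chain of seven non-hydrogen atoms with no ring in it. C3 is an amidine carbon: it bears an amino group, a double bond to an imine nitrogen, and the single bond to C1. C1 is an oxime carbon: it bears a methyl group and a double bond to N4, and N4 bears a hydroxyl group. Only C1 stands between C3 and N4, so the new partner of C3 is an atom two bonds away in the reactant. Both changing bonds share C3, which trades C1 for N4 as its neighbour. In the product N4 bears C3, the hydroxyl group and a double bond to C1, with a formal positive charge. C1 now bears the methyl group and that double bond alone, with a formal negative charge. Those two charges sit on adjacent atoms, and the molecule as a whole is neutral. Barriers from the minimum at the reactant end of the path, in electronic energy, in the gas phase, on geometries optimised at B3LYP-D3(BJ)/def2-SVP. This step's barrier is 77.0 kcal/mol at B3LYP/def2-SVP and 77.4 kcal/mol at B3LYP-D3(BJ)/def2-SVP: it moves by +0.4 kcal/mol. Its class, 297 steps computed alike, has a median of -0.3 kcal/mol for that change, with eight of ten from -1.0 kcal/mol to +0.4 kcal/mol: this step lies at the upper edge of that span. A small median move, -0.3 kcal/mol: the allowance is what to mind; take the barrier at B3LYP/def2-SVP of a next step computed alike and add the median of its class; the barrier at B3LYP-D3(BJ)/def2-SVP should lie within 0.7 kcal/mol of that: in the class itself that held for eight of ten or more of the steps. Taken as it is, this step's barrier at B3LYP/def2-SVP misses the one at B3LYP-D3(BJ)/def2-SVP by 0.4 kcal/mol; adding the median gives 76.7 kcal/mol and leaves 0.7 kcal/mol: within the allowance; here the barrier at B3LYP/def2-SVP taken as it is lies nearer than the sum. This step is itself among the 297 steps counted.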